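In `COC[S:2]C.N#Cc1ccc([C:6](=[O:1])[O:8][OH:3])cc1>>COC[S@:2](C)=[O:3].N#Cc1ccc([C:6]([OH:1])=[O:8])cc1`, the sulfur atom S2 carries a methyl group and a methoxymethyl group, and it has no bond to oxygen. The peracid holds a chain of C6, O8, O3 and H3: O3 is bonded to O8 and to H3, O8 is bonded to the carbonyl carbon C6, and C6 also carries the carbonyl oxygen O1 and a benzene ring with a cyano group para to it. The step drawn here, read from left to right, is an oxidation of a sulfide or thiophene at sulfur by a peracid. As drawn, two bonds form, S2-O3 and H3-O1, and two break, O3-H3 and O3-O8. C6-O1 drops to a single bond and O8-C6 rises to a double bond. O3 thus leaves O8 for S2, and H3 leaves O3 for O1. On the right-hand side, S2 keeps its two carbon groups and carries O3, while C6 carries O8 as its carbonyl oxygen and O1 as its hydroxyl oxygen with H3.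

By bond order is meant the Wiberg bond order in the IAO basis. What follows is electronic energy at B3LYP-D3(BJ)/def2-SVP in the gas phase wherever nothing else is named, with each barrier counted from the complex of the two partners. The atoms to look at are S2, O3 and O8. 25% into the stretch of the path in which the bonds change, the electronic energy at B3LYP-D3(BJ)/def2-SVP in the gas phase stands at 13.2 kcal/mol above the complex of the two partners; S2-O3 is 2.30 Å long (bond order 0.32), H3-O1 is 1.73 Å long (0.11), O3-H3 is 0.99 Å long (0.75), O3-O8 is 1.71 Å long (0.64). Where does the transition state lie? The transition state lies at 33% of the stretch of the path in which the bonds change. How far have the bond changes come there? Judged by how far the bond changes have come, the transition state is early. How high does the energy stand at that point? The calculation gives a barrier of 13.6 kcal/mol in electronic energy above the complex of the two partners at B3LYP-D3(BJ)/def2-SVP in the gas phase. Beside it stands a barrier of 20.2 kcal/mol in electronic energy above the complex of the two partners at ωB97M-V/def2-TZVP//B3LYP-D3(BJ)/def2-SVP in the gas phase.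

Which of the two breaking bonds has come further at the transition state? At the transition state, O3-H3 is less advanced than O3-O8. And the forming bond S2-O3 against the breaking bond O3-H3? S2-O3 is further along than O3-H3 at the transition state. Do the bonds change together or one after the other? Along the path S2-O3 changes before O3-H3, and along the path O3-O8 changes before O3-H3. For the two bonds to H3, along the path H3-O1 and O3-H3 change together. The path runs in one stage. Where along the stretch does each bond reach the midpoint of its change? O3-O8 reaches half of its change at 37% of the stretch of the path in which the bonds change, and S2-O3 reaches half of its change at 48% of that stretch. H3-O1 reaches half of its change at 89% of that stretch, and O3-H3 reaches half of its change at 92% of that stretch.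

Attention then turns to H3 and its two oxygen atoms, O3 and O1. 99% into the stretch of the path in which the bonds change, the electronic energy at B3LYP-D3(BJ)/def2-SVP in the gas phase stands at 16.3 kcal/mol below the complex of the two partners; S2-O3 is 1.60 Å long (bond order 1.07), H3-O1 is 1.12 Å long (0.60), O3-H3 is 1.46 Å long (0.26), O3-O8 is 2.36 Å long (0.02). The point at 99% of that stretch is not the path's end: its energy stands 23.9 kcal/mol above the minimum at the product end of the path. For the whole step the calculation finds a -40.2 kcal/mol reaction energy in electronic energy between the minima at the two ends of the path at B3LYP-D3(BJ)/def2-SVP in the gas phase. The def2-SVP basis is too small for the bonds of oxidised sulfur. With the geometries unchanged, a better level, ωB97M-V/def2-TZVP, gives this step a reaction energy of -51.4 kcal/mol.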